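On seeing the two structures, the forecaster thought of the ester group on the nitrile carbon. The reaction as drawn is `CCOC(=O)[C:7]#[N+:4][S-:2].C[C:5]1=[CH:3]C1>>CCOC(=O)[C:7]1=[N:4][S:2][C@H:3]2C[C@@:5]12C`. As drawn, from left to right, this step is a 1,3-dipolar cycloaddition of a nitrile sulfide to an alkene. Partner A is `CCOC(=O)[C:7]#[N+:4][S-:2]`, which bears S2, N4 and C7, and partner B is `C[C:5]1=[CH:3]C1`, which bears C3 and C5. C7 carries the ester group and is triply bonded to N4, and N4 is bonded to S2. Partner B is a three-membered ring with a methyl group on one carbon of its double bond. That methyl-bearing carbon is C5, and the other carbon of the double bond is C3. Two bonds form, C7-C5 and S2-C3. The product holds a five-membered ring fused to a three-membered ring.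

The forecaster reasoned that the ester group should make C7 the more electrophilic end of partner A. It thought, probably mistakenly, that the methyl group should make C5 the richer carbon of the double bond; a methyl group usually makes the far carbon, here C3, the richer one. The forecaster judged the sulfur end to be soft, large and diffuse, and it reasoned that sulfur would form long bonds. The forecaster expected C7-C5 to be the shorter contact at the transition state and S2-C3 the longer one. The forecaster argued that nitrile sulfides are short-lived, high-energy dipoles with small frontier-orbital gaps. It thought that pyramidalizing the double bond of partner B should cost little distortion energy. Both factors should point to a low barrier. The forecaster concluded that a low barrier on a strongly exothermic step should go with long forming bonds and little pyramidalization. A transition state of that kind would be early.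

The optimised structure has a single imaginary frequency of 322i cm-1, and the path has a single stage. For the carbon-carbon contact, the calculation finds C7-C5 at 2.40 Å at the transition state, against C7-C5 at 1.51 Å at the product end of the path. The blind forecast of 2.30 Å for C7-C5 at the transition state is 0.10 Å shorter than the calculated value and counts as a hit. The sulfur-carbon contact appears as S2-C3 at 2.87 Å, against S2-C3 at 1.81 Å at the product end of the path. The blind forecast of 2.50 Å for S2-C3 at the transition state is 0.37 Å shorter than the calculated value. Within the motion across the saddle point, C7-C5 makes up 79% of the stretching of the two forming bonds in the imaginary mode, and S2-C3 makes up 21% of the stretching of the two forming bonds in the imaginary mode.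

The electronic picture of the same structure comes next, and bond orders are Wiberg bond orders in the IAO basis and charges are IAO charges, at B3LYP-D3(BJ)/def2-SVP. The bond order of C7-C5 at the transition state, 0.18, and that of S2-C3, 0.17, are about the same. The multiple bonds of the two partners appear with a bond order of 2.17 for C7-N4 at the transition state and a bond order of 1.69 for C5-C3. The computed charges show a net charge of 0.00 e on partner A at the transition state and a net charge of 0.00 e on partner B at the transition state. C7-C5 has made 18% of its change in bond order at the transition state, and S2-C3 has made 17% of its change in bond order. C7-C5 and S2-C3 are about equally far along at the transition state. As to where the transition state lies along the path, the blind forecast that the transition state would be early holds: the transition state is early.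

Now the energies: energies are given in electronic energy at ωB97M-V/def2-TZVP//B3LYP-D3(BJ)/def2-SVP in the gas phase, unless something else is named, and a barrier is counted from the separated molecules. The step as a whole comes with a -82.9 kcal/mol reaction energy in electronic energy between the separate, relaxed molecules of the two sides at ωB97M-V/def2-TZVP//B3LYP-D3(BJ)/def2-SVP in the gas phase. With the saddle point and the minima on both sides kept as optimised at B3LYP-D3(BJ)/def2-SVP, the barrier in electronic energy above the separated molecules in the gas phase comes to 2.1 kcal/mol at B3LYP-D3(BJ)/def2-SVP, 5.9 kcal/mol at M06-2X/6-311+G(d,p), 7.4 kcal/mol at M06-2X/def2-TZVP, 5.5 kcal/mol at ωB97X-D/def2-SVP and 6.0 kcal/mol at ωB97M-V/def2-TZVP. The blind forecast of 9.0 kcal/mol for the barrier in electronic energy above the separated molecules at ωB97M-V/def2-TZVP//B3LYP-D3(BJ)/def2-SVP in the gas phase lies 3.0 kcal/mol over the calculated value.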